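`C[C:6](C)=[CH:7]F.Fc1c(F)c(F)c([C:10](=[O:5])[O:2][OH:3])c(F)c1F`

On the alkene, C6 bears two methyl groups, while C7 bears a fluorine and a hydrogen. In the peracid, C10 is bonded to a ring with five fluorines, to O5 and to O2; O2 is bonded to O3, and O3 holds H3. The step as drawn is `C[C:6](C)=[CH:7]F.Fc1c(F)c(F)c([C:10](=[O:5])[O:2][OH:3])c(F)c1F>>C[C:6]1(C)[C@@H:7](F)[O:3]1.Fc1c(F)c(F)c([C:10]([OH:5])=[O:2])c(F)c1F`. As drawn, from left to right, this step is an epoxidation of an alkene by a peracid (the Prilezhaev reaction). Reading across the arrow, C6-O3, C7-O3 and H3-O5 form, while O3-H3 and O3-O2 break. C6-C7 drops to a single bond, C10-O5 drops to a single bond, and O2-C10 rises to a double bond.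

From these structures the forecaster reasoned that the two methyl groups on C6 should lower the barrier for an electrophilic oxygen. It reasoned that the fluorine on C7 would partly cancel that effect. The fluorinated ring was expected to make the peracid a more reactive oxidant. The forecaster concluded that the barrier should lie somewhat below that of a plain alkene with a plain peracid. For the reaction energy, the forecaster reasoned that a weak peroxide bond and a carbon-carbon pi bond would be traded for two strong carbon-oxygen bonds and a carboxylic acid carbonyl. It expected that exchange to make the step exothermic.

To put the first number on this step: unless something else is named, an energy here is an electronic energy at ωB97M-V/def2-TZVP on geometries from B3LYP-D3(BJ)/def2-SVP in the gas phase and a barrier is counted from the separated molecules. The calculation places the saddle point at a barrier of 17.7 kcal/mol above the separated molecules, in electronic energy at ωB97M-V/def2-TZVP//B3LYP-D3(BJ)/def2-SVP in the gas phase. The blind forecast of 12.0 kcal/mol for the barrier in electronic energy above the separated molecules at ωB97M-V/def2-TZVP//B3LYP-D3(BJ)/def2-SVP in the gas phase proved 5.7 kcal/mol too low.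

The same saddle point can be quoted in other kinds of energy. Next comes a barrier of 17.5 kcal/mol above the separated molecules, in electronic energy with zero-point energy at ωB97M-V/def2-TZVP//B3LYP-D3(BJ)/def2-SVP in the gas phase. The enthalpy of activation is the enthalpy difference between the saddle point and the starting molecules, that is, the electronic energy difference corrected for zero-point and thermal energy. For this quantity the step has a barrier of 17.6 kcal/mol above the separated molecules, in enthalpy at ωB97M-V/def2-TZVP//B3LYP-D3(BJ)/def2-SVP in the gas phase. Turning to free energy, the harmonic treatment gives a barrier of 28.4 kcal/mol above the separated molecules, in free energy (harmonic, 1 atm) at ωB97M-V/def2-TZVP//B3LYP-D3(BJ)/def2-SVP in the gas phase. The low modes, handled after Grimme, bring a barrier of 30.3 kcal/mol above the separated molecules, in free energy (low modes after Grimme, 1 atm) at ωB97M-V/def2-TZVP//B3LYP-D3(BJ)/def2-SVP in the gas phase. A change of standard state leads to a barrier of 26.5 kcal/mol above the separated molecules, in free energy (harmonic, 1 M) at ωB97M-V/def2-TZVP//B3LYP-D3(BJ)/def2-SVP in the gas phase. With both the low-mode treatment and that standard state, the computed value is a barrier of 28.4 kcal/mol above the separated molecules, in free energy (low modes after Grimme, 1 M) at ωB97M-V/def2-TZVP//B3LYP-D3(BJ)/def2-SVP in the gas phase.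

All of these barriers start from the separated molecules. The two partners also form a complex at the reactant end of the path, and this minimum is a zero of its own. Counted from there, the saddle point stands at a barrier of 22.6 kcal/mol above the complex of the two partners, in electronic energy at ωB97M-V/def2-TZVP//B3LYP-D3(BJ)/def2-SVP in the gas phase. In free energy the same zero yields a barrier of 22.5 kcal/mol above the complex of the two partners, in free energy (low modes after Grimme, 1 M) at ωB97M-V/def2-TZVP//B3LYP-D3(BJ)/def2-SVP in the gas phase.

The step reaches a reaction energy of -63.9 kcal/mol between the minima at the two ends of the path, in electronic energy at ωB97M-V/def2-TZVP//B3LYP-D3(BJ)/def2-SVP in the gas phase. Its minima also carry a reaction energy of -63.8 kcal/mol between the minima at the two ends of the path, in electronic energy at B3LYP-D3(BJ)/def2-SVP in the gas phase. The separate molecules have a reaction energy of -58.8 kcal/mol between the separate, relaxed molecules of the two sides, in electronic energy at ωB97M-V/def2-TZVP//B3LYP-D3(BJ)/def2-SVP in the gas phase. The blind forecast of -52.0 kcal/mol for the reaction energy in electronic energy between the separate, relaxed molecules of the two sides at ωB97M-V/def2-TZVP//B3LYP-D3(BJ)/def2-SVP in the gas phase proved 6.8 kcal/mol too high.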